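`COC(=O)C[C:4]#[N+:3][S-:1].CS[C:2](C)=[CH2:7]`

A methylene group carrying a methyl ester sits on C4, and a methyl group and a methylthio group sit on C2, in the reaction as drawn with its labels: `COC(=O)C[C:4]#[N+:3][S-:1].CS[C:2](C)=[CH2:7]>>COC(=O)C[C:4]1=[N:3][S:1][C@@:2](C)(SC)[CH2:7]1`. The step drawn here, read from left to right, is a 1,3-dipolar cycloaddition of a nitrile sulfide to an alkene.

The nitrile sulfide `COC(=O)C[C:4]#[N+:3][S-:1]` has a chain of three reacting atoms: C4, N3 and S1. C4 is triply bonded to N3, N3 carries a formal positive charge, and S1, at the open end of the chain, carries a formal negative charge. Neither N3 nor S1 bears any other group. The ester stands one carbon away from C4: a methylene carbon lies between C4 and the carbonyl carbon, and the carbonyl carbon holds the methoxy group. The alkene `[CH2:7]=[C:2](C)SC` has its double bond between C2 and C7. C7 is a methylene end, with two hydrogens and no further group. C2 carries no hydrogen: its two substituents are the methyl group and the methylthio group, whose sulfur is attached directly to C2. That sulfur is a spectator atom, distinct from S1.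

Two bonds form in this step. C4-C7 is a new bond between the chain carbon of the nitrile sulfide and the methylene end of the alkene. S1-C2 is a new bond between the chain sulfur and the alkene carbon that holds the two substituents. C7-C2 drops to a single bond. C4-N3 is drawn as a triple bond on the left and as a double bond on the right. No bond is drawn as breaking, and the product carries no formal charges. Read around the new connections, the atoms run from C4 to N3, N3 to S1, S1 to C2, C2 to C7 and C7 back to C4, so a ring closes. The product `COC(=O)C[C:4]1=[N:3][S:1][C@@:2](C)(SC)[CH2:7]1` contains a five-membered ring of three carbons, one nitrogen and one sulfur. The ester chain stays on C4, and C7 is a ring methylene between C2 and C4. C2 is a stereocentre, bonded to S1, C7, the methyl group and the methylthio group, and it is drawn with one configuration.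

At B3LYP-D3(BJ)/def2-SVP in the gas phase: electronic energies, counted from the complex of the two partners; a bond's progress is the share made of its change in Wiberg bond order between the path's two ends. The barrier comes to 14.5 kcal/mol, the reaction energy to -33.8 kcal/mol. The saddle point in numbers: C4-C7 2.14 Å (bond order 0.32) and S1-C2 3.11 Å (bond order 0.17). There the two forming bonds have come 25% of their way on the mean; in its class, 410 steps computed alike, the median is 27% and eight of ten lie between 22% and 32%: this step lies inside that span. Halved at the median of their reaction energies, -33.6 kcal/mol, these steps show a median of 26% at the saddle points of the more downhill half and of 29% in the other half: in this class the bonds have come less far at the saddle points of the more downhill steps; this step is of the more downhill half. Three classes, computed alike and ordered by their median reaction energies, each with that median and, behind it, the median of how far the bonds have come at its saddle points: this step's class, 410 steps: -33.6 kcal/mol, 27%; a loss of carbon dioxide from a beta-lactone ([2+2] cycloreversion to an alkene), 142 steps: -14.7 kcal/mol, 59%; a loss of dihydrogen from a five-membered ring (a 1,4-elimination across the ring), 128 steps: +10.1 kcal/mol, 47%. A next step of this step's class has 5 points to allow for around the class's median: eight of ten or more of its steps keep within that; less far the more downhill that next step is. For steps of this kind the more reliable ωB97M-V/def2-TZVP puts the reaction energy about 10 kcal/mol lower than B3LYP-D3(BJ)/def2-SVP does, which would make it about -44 kcal/mol for this step. At ωB97M-V/def2-TZVP the median reaction energy for this step's class would be about -44 kcal/mol in place of -33.6 kcal/mol.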